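In `C[C@@:5]12[CH:2]=[CH:8][C@@H:1]([CH2:4][CH2:3]1)[C:9](C)=[C:11]2C#N>>C[c:5]1[cH:2][cH:8][cH:1][c:9](C)[c:11]1C#N.[CH2:4]=[CH2:3]`, the two carbons that carry the breaking bonds are bridgeheads: C5 bears a methyl group and C1 a hydrogen. Next to C5 stands C11 with the cyano group, and next to C1 stands C9 with a second methyl group. The step drawn here, read from left to right, is a retro-Diels-Alder loss of an alkene from a bicyclooctadiene to an arene. The left side is one molecule: a six-membered carbon ring running C5, C2, C8, C1, C9, C11, with double bonds at C2-C8 and C9-C11. A two-carbon bridge of methylene carbons, C3 and C4, spans this ring from C5 to C1. The right side is two molecules. One is a benzene ring made of those same six carbons, with the cyano group on C11 and a methyl group on each of its neighbours, C5 and C9. The other is ethylene, made of C4 and C3. C5-C3 and C1-C4 break, and no new bond joins two atoms that were apart in the reactant. C4-C3 rises to a double bond. C5-C2, C5-C11, C8-C1 and C1-C9, single bonds on the left, gain double-bond character in the benzene ring. C2-C8 and C9-C11 become ring bonds of that arene.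
The energies are electronic, in the gas phase; the two levels differ in how the energy is computed, not in the structures: the geometries are those of B3LYP-D3(BJ)/def2-SVP; by reaction energy is meant the difference between the separate, relaxed molecules of the two sides. At M06-2X/def2-TZVP this step's reaction energy is 1.0 kcal/mol; at ωB97M-V/def2-TZVP it is 4.2 kcal/mol: a shift of +3.2 kcal/mol. In this class, with 174 steps counted, the median shift is +3.3 kcal/mol and eight of ten fall between +2.9 kcal/mol and +3.8 kcal/mol; this step, one of those counted, lies inside that span. As to a further step of the class, its reaction energy at M06-2X/def2-TZVP plus 3.3 kcal/mol stands for the one at ωB97M-V/def2-TZVP, with a margin of 0.5 kcal/mol (how far that span reaches from its median); it is the shift's spread that the margin measures: how near either level comes to the true value is another matter. On this step: 1.0 kcal/mol plus 3.3 kcal/mol gives 4.3 kcal/mol; the value computed at ωB97M-V/def2-TZVP is 4.2 kcal/mol; the difference, 0.1 kcal/mol, is inside the margin; taken over unchanged, the value at M06-2X/def2-TZVP would lie 3.2 kcal/mol from the one at ωB97M-V/def2-TZVP.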